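Five atoms make up the ring in which the bonds change at the saddle point, and the labels in the drawn reaction pick them out: `[CH:2]#[N+:1][NH-:4].FC(F)(F)Oc1ccc([C:3]#[N:7])cc1>>FC(F)(F)Oc1ccc(-[c:3]2[nH:4][n:1][cH:2][n:7]2)cc1`. As drawn, from left to right, this step is a 1,3-dipolar cycloaddition of a nitrile imine to a nitrile.

I read the left side as two molecules and start with the one that brings three of the five atoms. The nitrile imine, `[CH:2]#[N+:1][NH-:4]`, is a chain of C2, N1 and N4. C2 is a terminal carbon carrying one hydrogen, and a drawn triple bond joins it to N1. N1 sits in the middle, carries the formal positive charge and has no hydrogen. N4 is at the other end, carries the formal negative charge and has one hydrogen, and a drawn single bond joins it to N1.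

The nitrile, `FC(F)(F)Oc1ccc([C:3]#[N:7])cc1`, brings the other two atoms. C3 is the nitrile carbon, joined to N7 by a drawn triple bond and joined on its other side to a benzene ring. N7 is the nitrile nitrogen, and it carries nothing else.

Now match the ends of the chain to the ends of the nitrile. C2 meets N7, and C2-N7 is a new bond. N4 meets C3, and N4-C3 is a new bond. Those are the two bonds that form, and no bond breaks outright. The chain and the nitrile are then joined at both ends, so a five-membered ring closes, and the product is the triazole `FC(F)(F)Oc1ccc(-[c:3]2[nH:4][n:1][cH:2][n:7]2)cc1`.

The three older links all stay in that ring. C2-N1 and N7-C3 are drawn as triple bonds on the left, N1-N4 is drawn as a single bond, and on the right all three are ring bonds of the triazole.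

Reading around the product ring, C3 stands between N4 and N7, and C2 stands between N1 and N7. At the reacting atoms, then, C2 bears a hydrogen, N4 bears a hydrogen, and C3 bears the benzene ring, while N1 and N7 bear no group. The trifluoromethoxy group sits on that benzene ring, para to the carbon attached to C3.

How far a bond has come means the share that it has made of its change in Wiberg bond order between the path's two ends; energies are electronic, at B3LYP-D3(BJ)/def2-SVP, in the gas phase, counted from the complex of the two partners. The step has a barrier of 14.3 kcal/mol and a reaction energy of -75.1 kcal/mol. The saddle point has C2-N7 at 2.05 Å (bond order 0.31) and N4-C3 at 2.40 Å (bond order 0.18). There the two forming bonds have come 18% of their way on the mean; in its class, 47 steps computed alike, the median is 17% and eight of ten lie between 15% and 18%: this step lies at the upper edge of that span, within a point of its end. These steps split at their median reaction energy, -78.0 kcal/mol: the more downhill half has its saddle points at a median of 17%, the other half at 17%: within a point of each other: in this class the two halves do not part; this step is of the less downhill half. Beside two other classes computed alike, from the most downhill on, each with its median reaction energy and the median of how far the bonds have come at its saddle points: this step's class, 47 steps: -78.0 kcal/mol, 17%; a six-electron ring closure of a dienylketene to a cyclohexa-2,4-dienone, 118 steps: -28.6 kcal/mol, 27%; a [1,5]-sigmatropic hydrogen shift, 624 steps: -1.7 kcal/mol, 49%. Eight of ten or more of the steps of this step's class keep within 2 points of its median; allow for as much on a next step of the class.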